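How high is the barrier for this ring? I turn to the drawing.

`C=[CH:3][C:1](=O)[N:4]1[CH2:2][CH2:8][CH:9]([NH:5]C(=O)Nc2ccc(Cl)c(C(F)(F)F)c2)[CH2:7][CH2:6]1`

I read the atoms first. C1 is a carbonyl carbon, bonded to the vinyl carbon C3 and to N4. N4 sits in a six-membered ring with C2, C8, C9, C7 and C6. C9 carries N5, and N5 leads through a urea to a benzene ring bearing chlorine and a trifluoromethyl group. The ring atoms are the ones that move.

No bond forms or breaks: this is a piperidine ring moving out of its chair. I need to say where my figures come from. The neural network potential OrbMol v2 yielded the energies and structures. Before those figures, I go back to the blind forecast.

The forecaster began from an ordinary cyclohexane ring, which has to climb through a flattened barrier to reach a twist-boat. N4 was read as a planar amide nitrogen with its lone pair delocalised into the carbonyl on C1, which put it partway toward the flattened transition state, while the partial double bond and the strain between the acyl group and the ring carbons resisted some twisting, and these effects were judged to cancel roughly, with a slight net lowering. The start was taken as the less favoured chair, with axial N5 on C9 crowding the axial hydrogens on the C2 and C6 side, and leaving that chair was thought to trim the barrier a little. The forecaster also pictured the hydrogen on N5 leaning across the ring toward the acyl end once the ring twisted, a contact that helped the twist-boat far more than the barrier, as it was poorly formed at the saddle point. The aryl ring and its substituents were judged too far away to matter, apart from making the urea hydrogen slightly more acidic. The forecast settled on a barrier slightly below that of cyclohexane.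

Now I turn to the calculation. A chair lies at the start and a twist-boat at the end. N5 on C9 is axial in the starting chair. Whether this chair is the lower of the two was not computed. Then I follow the atoms around the carbonyl. The angle sum at N4 is about 360° in the chair, 360° in the transition state and about 355° in the twist-boat. At the transition state the twist about C1-N4 (zero when flat) comes to about 0°. Now I come to the energy. The scale is gas-phase electronic energy, from the starting minimum. I find a 5.3 kcal/mol barrier. The barrier is that of one starting conformer. The guess for the barrier, 9.5 kcal/mol, proved 4.2 kcal/mol too high. The potential was trained to match ωB97M-V in def2-TZVPD. I look last at the far end of the step. The end minus the start comes to -0.8 kcal/mol, and the two count as level. The opposite chair lies beyond this step and was not calculated.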